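`C/[N:1]=[N:8]/O.O[CH:9]=[O:2]`

Four reacting atoms make the ring at the saddle point of this step: N1, N8, O2 and C9. Start from the drawn structures, `C/[N:1]=[N:8]/O` and `O[CH:9]=[O:2]`, going to `C[N:1]1[N:8](O)[O:2][CH:9]1O`. In the first molecule, N1 carries the methyl group, N8 carries a hydroxy group, and the two nitrogens share a double bond. In the second molecule, C9 carries a hydroxy group and has a double bond to O2. Two bonds form: N1-C9 is one new bond and N8-O2 is the other. C9-O2 drops to a single bond. N8-N1 drops to a single bond too. The methyl group and both hydroxy groups stay on the atoms that carried them.

Note to self on the levels. The saddle point and the minima on both sides were optimised at B3LYP-D3(BJ)/def2-SVP. M06-2X/def2-TZVP and ωB97M-V/def2-TZVP are single points on those geometries. Two things are open. What does going from the geometry's own level to each of the other two do to the barrier? And how high is the barrier at each of the three?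

What follows is electronic energy at B3LYP-D3(BJ)/def2-SVP in the gas phase wherever nothing else is named, with each barrier counted from the separated molecules. Taking the shifts one level at a time, in electronic energy in the gas phase, the change from B3LYP-D3(BJ)/def2-SVP to M06-2X/def2-TZVP//B3LYP-D3(BJ)/def2-SVP raises the barrier, counted from the separated molecules, by 7.0 kcal/mol. Next, in electronic energy in the gas phase, the change from B3LYP-D3(BJ)/def2-SVP to ωB97M-V/def2-TZVP//B3LYP-D3(BJ)/def2-SVP raises the barrier, counted from the separated molecules, by 4.2 kcal/mol.

Now the barriers themselves, keeping the same order of levels and starting from the geometry's own. With the saddle point and the minima on both sides kept as optimised at B3LYP-D3(BJ)/def2-SVP, the barrier in electronic energy above the separated molecules in the gas phase comes to 72.1 kcal/mol at B3LYP-D3(BJ)/def2-SVP, 79.0 kcal/mol at M06-2X/def2-TZVP and 76.3 kcal/mol at ωB97M-V/def2-TZVP.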